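What did the forecaster have in hand, and what was missing? It had the two reactants, `C[C:3](C)=[CH2:2]` and `C/[CH:8]=[CH:6]\O`, the two products, `C[C:8]#[C:6]O` and `C[CH:3](C)[CH3:2]`, and the list of bonds that change. It had no energy, no length and no bond order.

The drawn structures tell this much to anyone. H6 sits on C6, the carbon that bears the hydroxy group, and H8 sits on C8, the carbon that bears a methyl group. In the products both hydrogens are found on the other molecule. H6-C6 breaks and H8-C8 breaks. C3-H6 forms and C2-H8 forms. The reacting atoms C2, C3, H6, C6, C8 and H8 make a ring of six at the saddle point.

How high should the barrier be? The forecaster reasoned that two strong bonds from carbon to hydrogen would have to be stretched before the new bonds could pay anything back. It thought that the hydroxy group might weaken the bond from C6 to H6 somewhat, but it also thought that the oxygen-bearing triple bond of the product would be poorly stabilised. The forecaster argued that the two methyl groups would make C3 a willing acceptor of a hydrogen, while it expected them to make the alkene reluctant to give up its double bond. From this it expected a high barrier.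

How long should the breaking bonds be? The forecaster pictured both stretched to a like degree, and it expected H6-C6 to be the longer of the two. It reasoned that the carbon with the hydroxy group would release its hydrogen more readily toward the substituted C3.

Where should the transition state lie? The forecaster judged that the cooperative nature of the transfer would offset the energetic cost of the step, so it expected a central transition state.

What does the geometry say? The calculation gives C3-H6 at 1.38 Å and C2-H8 at 1.26 Å and H6-C6 at 1.34 Å and H8-C8 at 1.51 Å at the transition state. On the two breaking bonds: H6-C6 at the transition state, 1.34 Å, is shorter than H8-C8, 1.51 Å. The forecaster's guess that H6-C6 would be the longer bond did not hold.

Lengths alone do not tell how much bonding is left, and a definition is needed for that: by bond order is meant the Wiberg bond order in the IAO basis, by charge the IAO charge, at B3LYP-D3(BJ)/def2-SVP on the data set's geometries. On the breaking pair the calculation finds that the bond order of H8-C8 at the transition state, 0.32, is smaller than that of H6-C6, 0.47. On the forming pair, the bond order of C2-H8 at the transition state, 0.61, is larger than that of C3-H6, 0.45. The two carbon-carbon bonds of the ring show a bond order of 2.18 for C6-C8 at the transition state and a bond order of 1.24 for C3-C2. How far has each hydrogen's old bond changed? The calculation finds that H6-C6 has made 50% of its change in bond order, and H8-C8 has made 66% of its change in bond order. Over all four, on average the four forming and breaking bonds stand at 57% of their change in bond order.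

Before any energy is quoted, what is it counted from? Here barriers are counted from the separate reactants, each as the data set optimised it on its own; unless something else is named they are given in electronic energy, in the gas phase, at B3LYP-D3/TZVP. The RGD1 data set reports no path followed from this saddle point at a DFT level; it assigned the saddle point to this reaction with a trained classifier; the energies, at B3LYP-D3/TZVP, are the set's own, and the bond orders and charges are ours, at B3LYP-D3(BJ)/def2-SVP on the set's geometries.

With that fixed, the calculation gives a 65.4 kcal/mol barrier in electronic energy at B3LYP-D3/TZVP in the gas phase (above the separate reactants, each as the data set optimised it on its own). What separates the two sides? The calculation gives a reaction energy in electronic energy at B3LYP-D3/TZVP in the gas phase (between the molecules of the two sides, each as the data set optimised it on its own) that comes to 21.9 kcal/mol. For the way back it gives a reverse barrier in electronic energy at B3LYP-D3/TZVP in the gas phase (above the separate products, each as the data set optimised it on its own) that comes to 43.5 kcal/mol.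

Now the verdicts, item by item. On the barrier: the blind forecast of 52.0 kcal/mol for the barrier in electronic energy at B3LYP-D3/TZVP in the gas phase (above the separate reactants, each as the data set optimised it on its own) was 13.4 kcal/mol too low. On the bond at the hydroxy-bearing carbon: the blind forecast of 1.42 Å for H6-C6 at the transition state was 0.08 Å too long, which counts as a hit. On the bond at the methyl-bearing carbon: the forecast of 1.38 Å for H8-C8 was 0.13 Å too short, which counts as a hit. On the place of the saddle point: the blind forecast that the transition state would be central holds: this is a central transition state.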